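`N[C:7](=O)[NH:5]/[C:3](N)=[N:4]/O`

A hydroxyl group sits on N4 and a carbamoyl group sits on N5, and these two nitrogens both stand on C3 in the step `N[C:7](=O)[NH:5]/[C:3](N)=[N:4]/O>>[H]/[N:5]=[C:3](\N)[N:4](O)[C:7](N)=O`. In this step, as in every member of its class, a carbon-nitrogen bond forms, a carbon-nitrogen bond breaks, a carbon-nitrogen single bond becomes a double bond and a carbon-nitrogen double bond becomes a single bond; the members are steps that start from one molecule, all from a public data set and recomputed here. In the steps of one class the same bonds change and the same ones share an atom; the members have at most 9 non-hydrogen atoms. The reactant is one open-chain molecule, a hydroxyguanidine. C3 holds an amino group, a single bond to N5 and a double bond to N4. N5 also bears one hydrogen. C7, the carbon of the carbamoyl group, holds a carbonyl oxygen and a second amino group. The chain from N4 to C7 runs through C3 and N5, and N4 has no bond to C7 as drawn. The carbamoyl group changes nitrogen in this step: C7-N4 forms and N5-C7 breaks. In the same step, N5-C3 rises to a double bond and C3-N4 drops to a single bond. At the saddle point, the reacting atoms C3, N4, C7 and N5 form a ring of four atoms. In the product, N4 carries three non-hydrogen neighbours, namely C3, C7 and the hydroxyl oxygen, and N5 is an imine nitrogen bearing one hydrogen. One level throughout, B3LYP-D3(BJ)/def2-SVP, gas phase, geometries and harmonic frequencies included; in this class one molecule passes through the saddle point; each barrier is taken from the minimum at the reactant end of the path. At absolute zero the vibrations still hold energy, the zero-point energy; its change up to the saddle point corrects the electronic barrier. The electronic barrier of this step, 48.9 kcal/mol, becomes 47.2 kcal/mol with zero-point energy: the correction amounts to -1.7 kcal/mol. Over 76 counted steps of the class: a median correction of -2.2 kcal/mol, -3.1 kcal/mol to -1.5 kcal/mol for four in five; this step's correction lies inside that range. An estimate for a further step of the class: its electronic barrier with 2.2 kcal/mol taken off, give or take 0.9 kcal/mol; at least four counted steps in five bear that out. Here: 46.7 kcal/mol with the median correction, 47.2 kcal/mol by the calculation: 0.5 kcal/mol apart, inside the margin.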